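Draw the two partners and look at what sits on each reacting atom. The ylide is the same in all four members: `CC/[CH:1]=[N+:7](\C)[CH2-:4]`. Its C1 carries an ethyl group and one hydrogen, its C4 is a bare methylene end with the formal minus charge, and N7 between them carries a methyl group and the formal plus charge. The alkyne of the ethyl member is `CC[C:9]#[C:3]C`. Its C3 carries a methyl group in every member, and its C9 carries the group that varies. Keep the two ethyl groups apart: the one on C1 is present in all four members, while the one on C9 names a single member.

The whole reaction of that member, as drawn, is `CC/[CH:1]=[N+:7](\C)[CH2-:4].CC[C:9]#[C:3]C>>CC[C@H:1]1[N:7](C)[CH2:4][C:3](C)=[C:9]1CC`. Two bonds form, C1-C9 and C4-C3, in the same step. C1-N7 drops to a single bond, and the triple bond between C9 and C3 is left as a double bond. The product, `CC[C:9]1=[C:3](C)[CH2:4][N:7](C)[C@@H:1]1CC`, is a ring of five atoms: N7, C1, C9, C3 and C4. N7 keeps its methyl group and has lost its formal charge. At the transition state the reacting atoms likewise form a ring of five atoms.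

Now the alkynes, one at a time. In the ethyl member a methylene carbon sits on C9, and the group holds only carbon and hydrogen. In the methylthio member, `C[C:3]#[C:9]SC`, sulfur sits directly on C9 and carries a methyl group. In the hydroxymethyl member, `C[C:3]#[C:9]CO`, a methylene carbon sits on C9 again, and the oxygen of the hydroxyl group is attached to that carbon. In the methoxy member, `C[C:3]#[C:9]OC`, oxygen sits directly on C9 and carries a methyl group. The four fall into two pairs as drawn. Ethyl and hydroxymethyl reach C9 through carbon, while methylthio and methoxy reach it through a chalcogen atom. In every member the varied group stands on a reacting atom, and that atom is the one that bonds to C1.

The forecaster reasoned that the barrier would depend mostly on how low the empty orbital of the alkyne would sit. It also reasoned that negative charge on the alkyne carbons would need to be tolerated. The forecaster assumed that ethyl would serve as the plain baseline. The forecaster argued that methoxy would donate lone-pair density into the triple bond and should make the alkyne the poorest acceptor of the four. It thought that the sulfur of methylthio would accept electron density and should bring the barrier below that of ethyl. The forecaster reasoned that the oxygen of hydroxymethyl would pull the empty orbital down slightly, and that its hydroxyl could lean toward the ylide for a stabilizing contact. The forecaster expected that hydroxymethyl would have the lowest barrier, methylthio the next, ethyl the one after that, and methoxy the highest.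

Now the energies. Energies are given in electronic energy at ωB97M-V/def2-TZVP//B3LYP-D3(BJ)/def2-SVP in the gas phase and a barrier is counted from the separated molecules, unless something else is named. The blind forecast that the barriers would rise in the order the hydroxymethyl member, the methylthio member, the ethyl member and the methoxy member does not hold: in rising order of the barrier in electronic energy above the separated molecules at ωB97M-V/def2-TZVP//B3LYP-D3(BJ)/def2-SVP in the gas phase: the methylthio member, -3.8 kcal/mol; the hydroxymethyl member, -2.0 kcal/mol, and the methoxy member, -1.0 kcal/mol, about the same; the ethyl member, 0.8 kcal/mol. The series covers a range of 4.6 kcal/mol between the lowest and the highest value of the barrier in electronic energy above the separated molecules at ωB97M-V/def2-TZVP//B3LYP-D3(BJ)/def2-SVP in the gas phase in the series.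

What else moves from member to member? Take the reaction energy, which needs only the two sides of each drawn equation. For the four alkynes, in rising order of the reaction energy in electronic energy between the separate, relaxed molecules of the two sides at ωB97M-V/def2-TZVP//B3LYP-D3(BJ)/def2-SVP in the gas phase: the methoxy member, -99.9 kcal/mol; the methylthio member, -93.3 kcal/mol; the hydroxymethyl member, -91.2 kcal/mol, and the ethyl member, -90.9 kcal/mol, about the same.

Does the reaction energy go along with the barrier here?

Among the four members, in three of the four pairs that differ in both, the lower barrier in electronic energy above the separated molecules at ωB97M-V/def2-TZVP//B3LYP-D3(BJ)/def2-SVP in the gas phase goes with the lower reaction energy between the separate, relaxed molecules of the two sides, in the other one with the higher; in one further pair the barrier differs though the reaction energy does not.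

Now the two distances at the transition state. Start at C9, where the varied group sits. In rising order of the length of C1-C9 at the transition state: the methoxy member, 2.52 Å; the ethyl member, 2.57 Å; the hydroxymethyl member, 2.61 Å; the methylthio member, 2.71 Å.

And does the C1-C9 distance at the transition state go along with the barrier?

Among the four members, in four of the five pairs that differ in both, the lower barrier in electronic energy above the separated molecules at ωB97M-V/def2-TZVP//B3LYP-D3(BJ)/def2-SVP in the gas phase goes with the longer C1-C9 distance at the transition state, in the other one with the shorter.

The other forming bond, C4-C3, is the next one to read. In rising order of the length of C4-C3 at the transition state: the ethyl member, 2.52 Å, and the hydroxymethyl member, 2.53 Å, and the methylthio member, 2.54 Å, about the same; the methoxy member, 2.74 Å.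

Within a single member the two distances can also be set side by side, and the methylthio and methoxy members are the pair to look at. C1-C9 at the transition state of the methylthio member, 2.71 Å, is longer than C4-C3, 2.54 Å. C4-C3 at the transition state of the methoxy member, 2.74 Å, is longer than C1-C9, 2.52 Å.

Distances say where the atoms stand, and bond orders say how much bonding has arrived. By bond order is meant the Wiberg bond order in the IAO basis, at B3LYP-D3(BJ)/def2-SVP. Counting that way, the two forming bonds have made 18% of their change in bond order on average at the transition state of the ethyl member, and the two forming bonds have made 13% of their change in bond order on average at the transition state of the methylthio member. For the other two members, the two forming bonds have made 16% of their change in bond order on average at the transition state of the hydroxymethyl member, and the two forming bonds have made 13% of their change in bond order on average at the transition state of the methoxy member.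

How evenly do the two new bonds come in? In rising order of the synchronicity at the transition state: the methylthio member, 0.85; the hydroxymethyl member, 0.93, and the methoxy member, 0.93, and the ethyl member, 0.97, about the same. The methylthio and methoxy members get a second look by bond order. C4-C3 and C1-C9 are about equally far along at the transition state of the methylthio member. At the transition state of the methoxy member, C1-C9 and C4-C3 are about equally far along. One last fact covers the whole series: the transition state is early in all four members.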